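Which bonds have to be made and broken in this step, and how far does its barrier depend on the calculation: `c1cc([CH:9]=[CH2:10])cs1.N#Cc1cccc([C:8](=[O:4])[O:2][OH:7])c1>>c1cc([C@H:9]2[CH2:10][O:7]2)cs1.N#Cc1cccc([C:8]([OH:4])=[O:2])c1`?

Three bonds have to be made, C10-O7, C9-O7 and H7-O4, and two have to be broken, O7-H7 and O7-O2. As drawn, from left to right, this step is an epoxidation of an alkene by a peracid (the Prilezhaev reaction).

Take the two molecules in turn. The alkene is `[CH2:10]=[CH:9]c1ccsc1`: a five-membered thiophene ring carries a vinyl group on a ring carbon separated from the sulfur by one other ring carbon. C9 is the vinyl carbon joined to that ring, and it bears one hydrogen. C10 is the terminal vinyl carbon, and it bears two hydrogens.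

The peracid is `N#Cc1cccc([C:8](=[O:4])[O:2][OH:7])c1`: a benzene ring carries a cyano group and, with one ring carbon between them, the peracid group. In that group C8 stands on the ring and holds O4 by a double bond and O2 by a single bond. O2 is joined to O7, and O7 bears H7.

O7 is the oxygen that passes to the alkene, where it bonds to both C9 and C10, and C10-C9 drops to a single bond. On the acid side O7-O2 breaks and O7-H7 breaks, H7 bonds to O4, O2-C8 rises to a double bond, and C8-O4 drops to a single bond.

New in the products are a three-membered ring of C9, C10 and O7, with C9 drawn as a stereocentre bearing the thiophene ring, and a carboxylic acid group in which O4 carries the former H7.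

On geometries from B3LYP-D3(BJ)/def2-SVP throughout: electronic energies in the gas phase, with barriers from the separated molecules. At M06-2X/def2-TZVP this step's barrier is 24.2 kcal/mol, at ωB97M-V/def2-TZVP 20.6 kcal/mol: a move by -3.6 kcal/mol. In its class, 176 steps computed alike, the same change comes to -3.9 kcal/mol in the median and to between -4.4 kcal/mol and -3.1 kcal/mol in eight of ten: this step lies inside that span. A next step of this class computed alike: its barrier at M06-2X/def2-TZVP plus the class's median, give or take 0.8 kcal/mol, is what to expect at ωB97M-V/def2-TZVP: it held in eight of ten or more of these steps. For this step too the sum came within the allowance: 20.3 kcal/mol, 0.3 kcal/mol from its barrier at ωB97M-V/def2-TZVP; without the median added the miss is 3.6 kcal/mol; this step is itself among the 176 steps counted.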